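How far does the barrier of this step differ from one level of theory to the next?

Let us start with the drawing: `Br[C:6]([CH:5]=[CH2:3])=[CH2:2].N#Cc1cccc(C[CH:1]=[O:9])c1>>N#Cc1cccc(C[C@@H:1]2[CH2:3][CH:5]=[C:6](Br)[CH2:2][O:9]2)c1`. In the first molecule, C6 carries the bromine and stands next to the methylene end C2. The other methylene end, C3, sits on C5, which carries one hydrogen. In the second molecule, C1 is the aldehyde carbon, doubly bonded to O9, and it bears a methylene link to a benzene ring with a cyano group.

Now compare the two sides. The new bonds are C3-C1 and C2-O9, and in the product they close a six-membered ring that contains O9. C3-C5 drops to a single bond, C6-C2 drops to a single bond, C1-O9 drops to a single bond, and C5-C6 rises to a double bond. The step drawn here, read from left to right, is a hetero-Diels-Alder reaction of a diene with a heterodienophile. At the saddle point the reacting atoms form a ring of six atoms, and the shape is endo.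

The saddle point and the minima on both sides were optimised at B3LYP-D3(BJ)/def2-SVP, and each other level here is a single point on those geometries. So two questions are open. How high is the barrier at the level of the geometry, and what does each further level give for the same structures?

What follows is electronic energy at B3LYP-D3(BJ)/def2-SVP in the gas phase, with each barrier counted from the separated molecules, wherever nothing else is named. For the step as drawn, the calculation arrives at a barrier that comes to 17.1 kcal/mol in electronic energy above the separated molecules at B3LYP-D3(BJ)/def2-SVP in the gas phase. The step as a whole carries a -29.9 kcal/mol reaction energy in electronic energy between the separate, relaxed molecules of the two sides at B3LYP-D3(BJ)/def2-SVP in the gas phase.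

Take the other levels one at a time, beginning with the same functional and basis set with the dispersion term removed. Here the calculation has a barrier that comes to 29.5 kcal/mol in electronic energy above the separated molecules at B3LYP/def2-SVP//B3LYP-D3(BJ)/def2-SVP in the gas phase. The reaction comes with a -24.0 kcal/mol reaction energy in electronic energy between the separate, relaxed molecules of the two sides at B3LYP/def2-SVP//B3LYP-D3(BJ)/def2-SVP in the gas phase. At B3LYP-D3(BJ)/def2-SVP, in electronic energy, the D3(BJ) dispersion term lowers the barrier, counted from the separated molecules, by 12.4 kcal/mol.

Next, the dispersion term returns and the basis set changes. What does that single point say? It has a barrier that comes to 16.2 kcal/mol in electronic energy above the separated molecules at B3LYP-D3(BJ)/6-31G(d)//B3LYP-D3(BJ)/def2-SVP in the gas phase. For the reaction it has a -30.3 kcal/mol reaction energy in electronic energy between the separate, relaxed molecules of the two sides at B3LYP-D3(BJ)/6-31G(d)//B3LYP-D3(BJ)/def2-SVP in the gas phase. In electronic energy in the gas phase, the change from B3LYP-D3(BJ)/def2-SVP to B3LYP-D3(BJ)/6-31G(d)//B3LYP-D3(BJ)/def2-SVP moves the barrier, counted from the separated molecules, by 0.9 kcal/mol: the two values count as about the same.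

Now we go back to the basis set we started with and change the functional. The step then shows a barrier that comes to 15.8 kcal/mol in electronic energy above the separated molecules at PBE0-D3(BJ)/def2-SVP//B3LYP-D3(BJ)/def2-SVP in the gas phase. Its reaction side shows a -38.5 kcal/mol reaction energy in electronic energy between the separate, relaxed molecules of the two sides at PBE0-D3(BJ)/def2-SVP//B3LYP-D3(BJ)/def2-SVP in the gas phase. In electronic energy in the gas phase, the change from B3LYP-D3(BJ)/def2-SVP to PBE0-D3(BJ)/def2-SVP//B3LYP-D3(BJ)/def2-SVP lowers the barrier, counted from the separated molecules, by 1.3 kcal/mol.

One level remains, and it differs in both functional and basis set. There the step has a barrier that comes to 24.0 kcal/mol in electronic energy above the separated molecules at ωB97M-V/def2-TZVP//B3LYP-D3(BJ)/def2-SVP in the gas phase. The reaction carries a -30.3 kcal/mol reaction energy in electronic energy between the separate, relaxed molecules of the two sides at ωB97M-V/def2-TZVP//B3LYP-D3(BJ)/def2-SVP in the gas phase. In electronic energy in the gas phase, the change from B3LYP-D3(BJ)/def2-SVP to ωB97M-V/def2-TZVP//B3LYP-D3(BJ)/def2-SVP raises the barrier, counted from the separated molecules, by 6.9 kcal/mol.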